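In `c1coc(-[c:9]2nc[cH:3][n:4][n:5]2)c1.Fc1cccc([C:2]#[CH:1])c1>>Fc1cccc(-[c:2]2[c:9](-c3ccco3)nc[cH:3][cH:1]2)c1.[N:4]#[N:5]`, the bonds to be made are C9-C2 and C3-C1, and the bonds to be broken are C9-N5 and N4-C3. The step drawn here, read from left to right, is a Diels-Alder reaction of a triazine or pyridazine with an alkyne in which dinitrogen leaves in the same kinetic step. From the saddle point the path followed at this level leads down to the aromatic ring and dinitrogen and passes the bicyclic adduct's geometry without stopping at a minimum. The triazine `c1coc(-[c:9]2nc[cH:3][n:4][n:5]2)c1` is a six-membered aromatic ring holding three nitrogen atoms: N4 and N5 are bonded to each other, and the third nitrogen lies between C9 and an unlabelled ring carbon that bears hydrogen. The ring atoms C9 and C3 stand opposite each other. C9 carries a furan ring, joined through the furan carbon next to the oxygen, and has N5 as a ring neighbour; C3 carries a hydrogen atom and has N4 as a ring neighbour. The alkyne `[CH:1]#[C:2]c1cccc(F)c1` is terminal: C1 carries hydrogen, and C2 carries a benzene ring with a fluorine atom meta to the alkyne. N4 and N5 leave the ring as `[N:4]#[N:5]`, in which N5-N4 is a triple bond. The new ring in `Fc1cccc(-[c:2]2[cH:1][cH:3]cn[c:9]2-c2ccco2)c1` is a six-membered pyridine made up of C9, C2, C1, C3, the third nitrogen and the unlabelled carbon, and C2-C1, the triple bond of the alkyne, is now one of its aromatic bonds. In this ring the fluorophenyl-bearing C2 stands next to the furan-bearing C9, and C1 and C3 each bear hydrogen. On geometries from B3LYP-D3(BJ)/def2-SVP throughout: electronic energies in the gas phase, with barriers from the separated molecules. At M06-2X/def2-TZVP this step's barrier is 22.9 kcal/mol, at ωB97M-V/def2-TZVP 23.4 kcal/mol: a move by +0.5 kcal/mol. The median move among 296 steps of its class computed alike is -0.5 kcal/mol; eight of ten moves range from -1.0 kcal/mol to -0.1 kcal/mol: this step lies over the upper end of that span. The class's median move, -0.5 kcal/mol, is slight, and the allowance is what counts; on a next step computed alike the M06-2X/def2-TZVP barrier and the class's median together estimate the barrier that ωB97M-V/def2-TZVP would give, allowance 0.5 kcal/mol: for eight of ten or more of the counted steps the allowance was enough. With nothing added this step's barriers at M06-2X/def2-TZVP and at ωB97M-V/def2-TZVP lie 0.5 kcal/mol apart; the sum with the median is 22.4 kcal/mol, 1.0 kcal/mol the distance left: outside the allowance; for this one step adding the median widens the miss. The 296 steps counted include this step.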